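How far along its path does the saddle point of this step lie, and does the step go with its class in that respect?

At the reactant end of the path, before any bond has started to change, the molecule is the left-hand structure of `Fc1cc(F)cc(/[CH:4]=[CH:9]/[CH2:8][SiH3:2])c1>>Fc1cc(F)cc([C@H:4]([CH:9]=[CH2:8])[SiH3:2])c1`. The silicon atom Si2 is bonded to the methylene carbon C8 and carries three hydrogens and nothing else. C8 is joined by a single bond to C9, and C9 is joined by a double bond, drawn trans, to C4. C4 bears one hydrogen and a benzene ring, and C9 bears one hydrogen. The ring has two fluorine atoms, each meta to the ring carbon bonded to C4. The step drawn here, read from left to right, is a 1,3-silyl shift of an allylsilane.

The right-hand structure holds the same atoms in a new arrangement, so the product is an isomer of the reactant. Between the two structures, one bond forms, one bond breaks and two others change order. Si2-C4 is the new bond. Si2-C8 breaks. C8-C9 rises to a double bond. C9-C4 drops to a single bond. Si2 thus moves from one end of the three-carbon chain C4, C9, C8 to its other end, and the double bond moves along the same chain in the opposite sense.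

The groups around these atoms stay as they are. The silyl group keeps its three hydrogens, C8 keeps its two and C9 keeps its one. The ring stays on C4 at both ends of the path, and no fluorine stands on a reacting atom. The two ring carbons next to the one bonded to C4 each bear a hydrogen. In the product, C4 carries four different groups: a hydrogen, the silyl group, the fluorinated ring and a vinyl group made up of C9 and C8. It is drawn as a stereocentre with one definite configuration, and C8 is now a terminal methylene carbon of that vinyl group.

Energies are electronic, at B3LYP-D3(BJ)/def2-SVP in the gas phase, counted from the minimum at the reactant end of the path; how far a bond has come means the share made of its change in Wiberg bond order between the path's two ends. This step's barrier is 47.6 kcal/mol and its reaction energy +6.4 kcal/mol. At the saddle point Si2-C4 measures 2.35 Å (bond order 0.24) and Si2-C8 measures 2.42 Å (bond order 0.21). On the mean the two forming and breaking bonds have come 52% of their way at the saddle point; the 45 steps of its class computed alike show a median of 52%, eight of ten between 50% and 54%: this step lies inside that span. Up to a reaction energy of +4.2 kcal/mol, their median, these steps make up the less uphill half, with saddle points at a median of 51%; the other half at 53%: in this class the bonds have come less far at the saddle points of the less uphill steps; this step is of the more uphill half. Its class beside two others computed alike, in the order of their median reaction energies; each gives that median and the median of how far the bonds have come at the saddle points: a [4+2] cycloaddition of an alpha-oxoketene with an alkyne to a 4H-pyran-4-one, 102 steps: -58.8 kcal/mol, 24%; a loss of carbon dioxide from a beta-lactone ([2+2] cycloreversion to an alkene), 167 steps: -14.9 kcal/mol, 59%; this step's class, 45 steps: +4.2 kcal/mol, 52%. In 0 of every 100 steps of this step's class the bond that stands in Si2-C4's place is further along at the saddle point than the one in Si2-C8's, in 100 the other way round; in 0 the two are level or no call can be made; in this step Si2-C8 is the further along. On a next step of this step's class allow for 2 points to either side of the class's median: eight of ten or more of its steps lie within that; less far the less uphill that next step is.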